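`CCS[B:6](SCC)[CH2:7][C:8](C)=[O:3]`

Two ethylthio groups sit on boron B6 and a methyl group sits on the carbonyl carbon C8 in the step `CCS[B:6](SCC)[CH2:7][C:8](C)=[O:3]>>CCS[B:6](SCC)[O:3][C:8](C)=[CH2:7]`. As drawn, from left to right, this step is a 1,3-shift of boron from carbon to oxygen in an alpha-boryl ketone. In the reactant, B6 has three neighbours: the two sulfur atoms of those groups and the methylene carbon C7. C7 carries two hydrogen atoms and links boron to the carbonyl group, and B6, C7, C8 and O3 form an open chain of four atoms, with C7-C8 drawn as a single bond and C8-O3 as a double bond. B6 and O3 stand at the ends of that chain and share no bond in the reactant. Each ethylthio group is joined to boron through its sulfur atom; neither of these groups and neither the methyl group has a bond among those that change. Neither molecule contains a ring, and neither structure carries a formal charge. Between the two structures, B6-C7 breaks, B6-O3 forms, C8-O3 drops to a single bond and C7-C8 rises to a double bond. No hydrogen atom changes its place, and the two molecules are isomers. The product is a boron enolate: B6 bears O3 and the two sulfur atoms, O3 bridges B6 and C8, C8 bears the methyl group beside its double bond to C7, and C7 is a terminal methylene carbon. Geometries from B3LYP-D3(BJ)/def2-SVP; on them electronic energies in the gas phase, barriers from the reactant at its lowest located minimum. The barrier of this step: 25.9 kcal/mol at B3LYP-D3(BJ)/def2-SVP; 27.1 kcal/mol at B3LYP-D3(BJ)/def2-TZVP; the move, +1.2 kcal/mol. Its class, 41 steps computed alike, has a median of +1.4 kcal/mol for that change, with eight of ten from +0.7 kcal/mol to +1.7 kcal/mol: this step lies inside that span. Add the class's median to a barrier at B3LYP-D3(BJ)/def2-SVP: in eight of ten or more of these steps the sum lay within 0.7 kcal/mol of the barrier at B3LYP-D3(BJ)/def2-TZVP; on a next step of the class allow for as much. For this step too the sum came within the allowance: 27.3 kcal/mol, 0.2 kcal/mol from its barrier at B3LYP-D3(BJ)/def2-TZVP; taken as it is, the barrier at B3LYP-D3(BJ)/def2-SVP misses that at B3LYP-D3(BJ)/def2-TZVP by 1.2 kcal/mol; this step is one of the 41 steps counted.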